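Take `[cH:8]1[c:4](-[c:2]2[c:9](c(cc(Cl)[cH:10]2)Cl)/[CH:1]=C/[C@H]2OC(=O)C[C@@H](C2)O)[c:6](ccc1)[CH3:7]`, molecule A. Start at the lactone ring with its hydroxyl group, follow the alkene through C1 to C9 on a benzene ring carrying chlorine atoms, and step across to the neighbouring C2, where C4-C2 ties on a second benzene ring with a methyl group. Now take `c1cnc2n[c:12]([n:17]([c:16](c2c1)=O)-[c:18]1[cH:14]c(C)cc[c:11]1C)/[CH:15]=C/c1ccc(cc1)C#N`, molecule B. Start at the nitrile, cross its benzene ring and the alkene through C15 to C12, in a pyrimidinone ring fused to a pyridine ring, and step across to N17, where N17-C18 ties on a benzene ring with methyl groups. In each the step is a rotation around the bond between two aromatic rings, through the flat form. In both drawings the ring at the end of the axis has a methyl group on one edge and a hydrogen on the other. The source of the geometries and energies is a neural network potential, OrbMol v2. The axis in molecule A joins carbon to carbon, whereas the axis in molecule B joins nitrogen to carbon, and its fused partner offers a carbonyl group. These molecules differ in more than the groups next to the axis. Begin with molecule A. Of the four atoms beside the axis of molecule A, C8 bears a hydrogen, C6 bears a methyl group, C10 bears a hydrogen and C9 bears an alkene or imine carbon. At the saddle point C6 of molecule A faces C10 and C8 faces C9. The twist of one ring against the other of molecule A is about 80° in the first minimum, 1° in the transition state and about 80° in the second minimum. At the saddle point the torsion C6-C4-C2-C9 of molecule A comes to -178°. On the edge where C6 of molecule A faces C10, the closest contact at the transition state is H7···H10 at 1.88 Å. At the saddle point, where C8 of molecule A meets C9, H8···C1 is down to 2.04 Å. C4-C2 of molecule A reads 1.52 Å in the transition structure, against 1.49 Å in the first minimum and 1.49 Å in the second minimum. Gas-phase electronic energy is meant, measured from the first minimum. Getting the rings past each other takes a climb of 17.8 kcal/mol to the saddle point for molecule A. Each barrier comes from one starting conformer only. End minus start of molecule A comes to 0.6 kcal/mol, and the two count as level. The potential aims to copy ωB97M-V/def2-TZVPD. Then go back to the nitrogen end of the second drawing, where C16 carries the carbonyl group beside N17. Of the four atoms beside the axis of molecule B, C12 bears an alkene or imine carbon, C16 bears a carbonyl oxygen, C11 bears a methyl group and C14 bears a hydrogen. Going through the plane brings C12 of molecule B past C14 and C16 past C11. The twist of one ring against the other of molecule B moves from about 80° through 4° in the transition structure to about 75°. Where C12 of molecule B passes C14, C15···H14 closes to 2.33 Å in the transition state. On this drawing the passage takes a climb of 25.9 kcal/mol to the saddle point for molecule B. One way over the top was computed per molecule, and others may exist. End minus start of molecule B is 0.5 kcal/mol, too little to call one the lower. Molecule B has the higher barrier, 8.1 kcal/mol above that of molecule A.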